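`Cl[C:8]([CH:2]=[CH2:3])=[CH2:6].CN(C)C(=O)C[CH:9]=[O:5]`

What happens to the barrier when the group on C8 of this butadiene is swapped, and what else changes from one group to the next?

Let us begin with the drawing, and take the chloro member as the example: `Cl[C:8]([CH:2]=[CH2:3])=[CH2:6].CN(C)C(=O)C[CH:9]=[O:5]>>CN(C)C(=O)C[C@@H:9]1[CH2:6][C:8](Cl)=[CH:2][CH2:3][O:5]1`. Look at what sits on and beside the reacting atoms. The butadiene has two methylene ends, C6 and C3. C6 is bonded to C8, and C8 carries the chlorine. C8 is also bonded to C2, and C2 is bonded to C3. The varying group therefore sits directly beside C6 and two bonds away from C3, on an atom that forms no new bond of its own.

The partner is the same in all four members: `CN(C)C(=O)C[CH:9]=[O:5]`. Its aldehyde carbon is C9 and its aldehyde oxygen is O5. C9 also carries a methylene, and that methylene leads to the dimethylamide group.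

Two bonds form, C6-C9 and C3-O5. At the transition state the reacting atoms form a ring of six atoms in each member. Now read the product, `CN(C)C(=O)C[C@@H:9]1[CH2:6][C:8](Cl)=[CH:2][CH2:3][O:5]1`. Its ring runs from O5 through C9, C6, C8, C2 and C3 and back to O5. C8-C2 rises to a double bond, while C6-C8, C2-C3 and C9-O5 each drops to a single bond. The group on C8 stays where it was, now on a carbon of the ring double bond.

What differs is that one group. The chloro member is the diene you have just seen, `[CH2:3]=[CH:2][C:8](=[CH2:6])Cl`, and the fluoro member is `[CH2:3]=[CH:2][C:8](=[CH2:6])F`. These two place a halogen atom straight on C8. The other two place a carbon on C8. In the trifluoromethyl member, `C=CC(=C)C(F)(F)F`, that carbon bears three fluorines. In the formyl member, `C=CC(=C)C=O`, it is double-bonded to an oxygen and bears a hydrogen.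

What would one guess before any energy is known? The forecaster reasoned that the aldehyde partner was electron-poor and that the barrier would drop as the diene became more electron-rich, especially at C6. The forecaster expected that a halogen on C8 would donate lone-pair density toward C6 and would lower the barrier. Fluorine should be the stronger donor, and the fluoro member should therefore have the lowest barrier. The chloro member should come a little higher because its donation would be weaker and its size would add a small penalty near C6. The forecaster expected that the formyl group would draw density out of the diene and would put the barrier well above both halogens. The trifluoromethyl group should withdraw density with no return and should add size beside C6. The forecaster expected that this member would have the highest barrier of the set.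

To compare energies we need one convention: the level is ωB97M-V/def2-TZVP//B3LYP-D3(BJ)/def2-SVP in the gas phase, the energies are given in electronic energy and a barrier is counted from the separated molecules, unless something else is named.

So how high are the four barriers? The blind forecast that the barriers would rise in the order the fluoro member, the chloro member, the formyl member and the trifluoromethyl member does not hold: in rising order of the barrier in electronic energy above the separated molecules at ωB97M-V/def2-TZVP//B3LYP-D3(BJ)/def2-SVP in the gas phase: the formyl member, 20.7 kcal/mol, and the chloro member, 21.4 kcal/mol, and the trifluoromethyl member, 21.7 kcal/mol, about the same; the fluoro member, 23.3 kcal/mol. The four members span a range of 2.6 kcal/mol between the lowest and the highest value of the barrier in electronic energy above the separated molecules at ωB97M-V/def2-TZVP//B3LYP-D3(BJ)/def2-SVP in the gas phase in the series.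

Now let us ask what else changes from member to member, one quantity at a time. Take the reaction energy: in rising order of the reaction energy in electronic energy between the separate, relaxed molecules of the two sides at ωB97M-V/def2-TZVP//B3LYP-D3(BJ)/def2-SVP in the gas phase: the formyl member, -32.8 kcal/mol, and the trifluoromethyl member, -32.2 kcal/mol, about the same; the chloro member, -30.0 kcal/mol; the fluoro member, -28.9 kcal/mol.

Next comes the geometry of the saddle point, beginning with the new carbon-carbon bond. The two members with a halogen on C8 have C6-C9 measuring 2.03 Å at the transition state of the chloro member and C6-C9 measuring 1.99 Å at the transition state of the fluoro member. The two with a carbon on C8 have C6-C9 measuring 2.06 Å at the transition state of the trifluoromethyl member and C6-C9 measuring 2.01 Å at the transition state of the formyl member. Then the new bond to oxygen: in rising order of the length of C3-O5 at the transition state: the trifluoromethyl member, 1.98 Å; the chloro member, 2.02 Å, and the formyl member, 2.02 Å, about the same; the fluoro member, 2.08 Å.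

Lengths are one measure, and bond orders are another. For those, by bond order is meant the Wiberg bond order in the IAO basis, at B3LYP-D3(BJ)/def2-SVP. How far have the new bonds come? On average the two forming bonds stand at 43% of their change in bond order at the transition state of the chloro member, and on average the two forming bonds stand at 42% of their change in bond order at the transition state of the fluoro member. For the other pair, on average the two forming bonds stand at 43% of their change in bond order at the transition state of the trifluoromethyl member, and on average the two forming bonds stand at 44% of their change in bond order at the transition state of the formyl member. On the position along the path, the transition state is central in all four members.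

One last question remains: how evenly do the two new bonds share the change? In rising order of the synchronicity at the transition state: the fluoro member, 0.80; the chloro member, 0.87, and the formyl member, 0.88, and the trifluoromethyl member, 0.92, about the same. One member has a fact of its own to add: at the transition state of the fluoro member, C6-C9 is further along than C3-O5.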